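Name the bonds that have to be made and broken in this step: `CO[C:10]1=[C:6](C)[C@:4]2(C)[CH:11]=[CH:9][C@H:2]1[C:1](=O)[O:7]2>>CO[c:10]1[cH:2][cH:9][cH:11][c:4](C)[c:6]1C.O=[C:1]=[O:7]`. Which ones go? C2-C1 and C4-O7 break. And which are made? Look for a pair of atoms that is unbonded in the reactant and bonded in the products, and you will find none.

Start with the reactant, `CO[C:10]1=[C:6](C)[C@:4]2(C)[CH:11]=[CH:9][C@H:2]1[C:1](=O)[O:7]2`. You see a six-membered carbon ring that runs C2, C9, C11, C4, C6, C10 and back to C2. C2 and C4 are the bridgeheads, and a bridge of two atoms spans them: C2 is bonded to C1, C1 to O7, and O7 to C4. C1 also carries a doubly bonded oxygen, which makes this bridge a cyclic ester. What happens when you cut C2-C1 and C4-O7? The bridge leaves as one molecule, `O=[C:1]=[O:7]`, holding C1 and O7. The carbon ring stays behind as `COc1cccc(C)c1C`, a benzene ring.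

As drawn, from left to right, this step is a retro-Diels-Alder loss of carbon dioxide from the bicyclic adduct of a 2-pyrone and an alkyne.

What has to change in the bonds that survive? O7-C1 rises to a double bond, and C1 ends up with two double bonds to oxygen. In the carbon ring, C2-C9, C2-C10, C11-C4 and C4-C6 are drawn single in the reactant, and each gains double-bond character. C9-C11 and C10-C6 are the two drawn double bonds of the reactant, and they become bonds of the benzene ring.

Now, what does this particular step carry at its reacting atoms? Look at the two bridgeheads. C2, at one end of the breaking C2-C1 bond, bears a single hydrogen. C4, at one end of the breaking C4-O7 bond, bears a methyl group. Both are stereocentres as drawn, and neither is one in the benzene ring. Next to C2 stands C10, which bears a methoxy group. Next to C4 stands C6, which bears a second methyl group. C9 and C11 each bear one hydrogen. The methoxy group and both methyl groups stay on their carbons through the step, and you find them on C10, C6 and C4 in the product.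

Counted from the minimum at the reactant end of the path, the energies are electronic, at B3LYP-D3(BJ)/def2-SVP in the gas phase; how far a bond has come is measured by the share made of its change in Wiberg bond order from end to end of the path. 8.6 kcal/mol is the barrier, -52.7 kcal/mol the reaction energy. The saddle point has C2-C1 at 1.66 Å (bond order 0.75) and C4-O7 at 1.92 Å (bond order 0.45). There the two breaking bonds have come 32% of their way on the mean; in its class, 372 steps computed alike, the median is 39% and eight of ten lie between 36% and 41%: this step lies under the lower end of that span. Of these steps the half with a reaction energy of -53.4 kcal/mol or under has its saddle points at a median of 39%, the other half at 39%: within a point of each other: in this class the two halves do not part; this step is of the less downhill half. Three classes, computed alike and ordered by their median reaction energies, each with that median and, behind it, the median of how far the bonds have come at its saddle points: this step's class, 372 steps: -53.4 kcal/mol, 39%; a [2+2] cycloaddition of a ketene with an alkene to a cyclobutanone, 53 steps: -28.4 kcal/mol, 41%; a 1,5-shift of an acyl group between the two oxygens of an enol ester of a 1,3-dicarbonyl compound, 213 steps: +0.2 kcal/mol, 50%. Of every 100 steps of this step's class 0 have the bond in C2-C1's place further along at the saddle point, 83 the one in C4-O7's place, and in 17 the two are level or no call can be made; in this step C4-O7 is the further along. Eight of ten or more of the steps of this step's class keep within 3 points of its median; allow for as much on a next step of the class.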